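How high is the barrier of the step below, given that one and the same saddle point can be quoted as several different numbers?

The bonds change in a ring of five atoms, marked by the labels in the reaction as drawn: `COC(=O)[N:4]=[N+:5]=[N-:9].CS(=O)(=O)[C:7](C)=[CH2:6]>>COC(=O)[N:4]1[N:5]=[N:9][C@@:7](C)(S(C)(=O)=O)[CH2:6]1`. As drawn, from left to right, this step is a 1,3-dipolar cycloaddition of an azide to an alkene. N4, N5 and N9 are the three nitrogens of the azide, and N4 carries the methoxycarbonyl group. C6 is the methylene end of the alkene, and C7 carries a methyl group and a methylsulfonyl group. Two new bonds, N4-C6 and N9-C7, close the ring. C6-C7 drops to a single bond, and N4-N5 drops to a single bond. How high does the saddle point stand, what does each kind of energy make of it, what do other levels make of the same geometries, and where does the step end?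

The setting, unless another is named: electronic energy, ωB97M-V/def2-TZVP//B3LYP-D3(BJ)/def2-SVP, the gas phase; a barrier is measured from the separated molecules. On that footing the calculation finds a 20.1 kcal/mol barrier in electronic energy above the separated molecules at ωB97M-V/def2-TZVP//B3LYP-D3(BJ)/def2-SVP in the gas phase. Zero-point energy is the next term, and with it comes a 20.9 kcal/mol barrier in electronic energy with zero-point energy above the separated molecules at ωB97M-V/def2-TZVP//B3LYP-D3(BJ)/def2-SVP in the gas phase. Enthalpy comes next, with a 20.6 kcal/mol barrier in enthalpy above the separated molecules at ωB97M-V/def2-TZVP//B3LYP-D3(BJ)/def2-SVP in the gas phase. The free energy of activation is the difference in Gibbs free energy between the transition state and the separated reactants under the chosen standard state and temperature. Free energy opens with a 33.1 kcal/mol barrier in free energy (harmonic, 1 atm) above the separated molecules at ωB97M-V/def2-TZVP//B3LYP-D3(BJ)/def2-SVP in the gas phase. The treatment of low modes turns this into a 34.4 kcal/mol barrier in free energy (low modes after Grimme, 1 atm) above the separated molecules at ωB97M-V/def2-TZVP//B3LYP-D3(BJ)/def2-SVP in the gas phase. The standard state is the remaining choice, with a 31.2 kcal/mol barrier in free energy (harmonic, 1 M) above the separated molecules at ωB97M-V/def2-TZVP//B3LYP-D3(BJ)/def2-SVP in the gas phase and a 32.5 kcal/mol barrier in free energy (low modes after Grimme, 1 M) above the separated molecules at ωB97M-V/def2-TZVP//B3LYP-D3(BJ)/def2-SVP in the gas phase.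

The same geometries now go to other levels of theory. Side by side, the barrier in electronic energy above the separated molecules in the gas phase, always with the saddle point and the minima on both sides as optimised at B3LYP-D3(BJ)/def2-SVP, comes to 12.3 kcal/mol at B3LYP-D3(BJ)/def2-SVP, 17.0 kcal/mol at PBE0-D3(BJ)/def2-TZVP, 18.8 kcal/mol at ωB97X-D/6-311+G(d,p), 22.4 kcal/mol at ωB97X-D/def2-TZVP and 20.1 kcal/mol at ωB97M-V/def2-TZVP. Each has its own gap to the level that made the geometries. Set against B3LYP-D3(BJ)/def2-SVP, PBE0-D3(BJ)/def2-TZVP//B3LYP-D3(BJ)/def2-SVP raises the barrier, counted from the separated molecules, by 4.7 kcal/mol, both in electronic energy in the gas phase. Then, set against B3LYP-D3(BJ)/def2-SVP, ωB97X-D/6-311+G(d,p)//B3LYP-D3(BJ)/def2-SVP raises the barrier, counted from the separated molecules, by 6.5 kcal/mol, both in electronic energy in the gas phase. And set against B3LYP-D3(BJ)/def2-SVP, ωB97X-D/def2-TZVP//B3LYP-D3(BJ)/def2-SVP raises the barrier, counted from the separated molecules, by 10.1 kcal/mol, both in electronic energy in the gas phase.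

Solvent continua come at the end, acetonitrile in the first place. The barrier, counted from the separated molecules, rises by 2.0 kcal/mol on the way from the gas phase into a conductor-like polarizable continuum model of acetonitrile, at B3LYP-D3(BJ)/def2-SVP, in electronic energy, and the barrier, counted from the separated molecules, moves by 0.1 kcal/mol, which counts as about the same, on the way from the gas phase into the SMD (solvation model based on density) continuum model of acetonitrile, at B3LYP-D3(BJ)/def2-SVP, in electronic energy. Toluene is the second solvent. The barrier, counted from the separated molecules, rises by 1.1 kcal/mol on the way from the gas phase into a conductor-like polarizable continuum model of toluene, at B3LYP-D3(BJ)/def2-SVP, in electronic energy, and the barrier, counted from the separated molecules, moves by 0.9 kcal/mol, which counts as about the same, on the way from the gas phase into the SMD (solvation model based on density) continuum model of toluene, at B3LYP-D3(BJ)/def2-SVP, in electronic energy.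

The path shows a -19.7 kcal/mol reaction energy in electronic energy between the minima at the two ends of the path at B3LYP-D3(BJ)/def2-SVP in the gas phase. The step ends with a -23.3 kcal/mol reaction energy in electronic energy between the minima at the two ends of the path at ωB97M-V/def2-TZVP//B3LYP-D3(BJ)/def2-SVP in the gas phase.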